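`O=c1o[cH:3][cH:4][cH:1][c:2]1Cl.CC(C)(C)[C:6]#[CH:8]>>CC(C)(C)[C:6]1=[CH:8][C@@:2]2(Cl)C(=O)O[C@@H:3]1[CH:4]=[CH:1]2`

`O=c1o[cH:3][cH:4][cH:1][c:2]1Cl.[CH:8]#[CH:6]>>O=C1O[C@@H:3]2[CH:4]=[CH:1][C@@:2]1(Cl)[CH:8]=[CH:6]2`

As drawn, from left to right, either reaction is a Diels-Alder reaction of a 2-pyrone with an alkyne.

Common to both cases is the pyrone, a six-membered ring of five carbons and one oxygen. Its carbonyl carbon is bonded to the ring oxygen and to C2, which carries a chlorine. C1, C4 and C3 each carry a hydrogen, and C3 closes the ring at the oxygen. The chain C2, C1, C4, C3 is the diene. Also common is the change in bonds. Two bonds form across the alkyne: C2-C8 and C3-C6. No bond breaks as drawn. In the drawing, C2-C1 and C4-C3 drop to single bonds, C1-C4 rises to a double bond, and the triple bond C8-C6 becomes a double bond. C8 carries a hydrogen in both alkynes. The one group that is changed stands on C6, directly on an atom that gains a bond: a tert-butyl group in the tert-butyl member, a hydrogen in the hydrogen member, whose alkyne is acetylene. Each product is a bridged bicyclic lactone. Its bridgeheads, C2 with the chlorine and C3, are linked by three two-atom bridges: the lactone unit, the C1-C4 double bond and the C8-C6 double bond. The varied group stands on that last bridge, on the carbon bonded to C3.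

No structure is optimised anew for the other kind of energy: geometries and harmonic frequencies are those of B3LYP-D3(BJ)/def2-SVP; both members' barriers are counted from the separated molecules; two barriers that lie 1.0 kcal/mol or less apart count as too close to call; all barriers here come from one level, B3LYP-D3(BJ)/def2-SVP, in the gas phase; a free energy here means 298.15 K and an ideal gas at 1 atm for every molecule; the free energy, unlike the electronic energy, counts that two separate molecules give up free motion to reach one saddle point.

For the tert-butyl member the barrier in electronic energy is 18.2 kcal/mol, for the hydrogen member it is 17.9 kcal/mol; with 0.3 kcal/mol between the two, the barriers are too close to call.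

The tert-butyl member's barrier stands at 31.7 kcal/mol and the hydrogen member's at 29.5 kcal/mol in free energy; between the two lies a gap of 2.2 kcal/mol, the hydrogen member being the lower.

Between electronic energy and free energy the two barriers move by +13.5 kcal/mol (the tert-butyl member) and +11.6 kcal/mol (the hydrogen member); the hydrogen member's barrier less the tert-butyl member's makes a gap of -0.3 kcal/mol before the change and of -2.2 kcal/mol after, a move of 1.9 kcal/mol.

Over 533 counted pairs, made of 315 reactions of this class, barriers move by 13.3 kcal/mol in the median, gaps by 0.6 kcal/mol, each taken without its sign; in eight of ten pairs the gap moves by 1.9 kcal/mol at most; where the gap is called in electronic energy, in 344 pairs, the order holds in free energy in 265, turns in 4 and is too close to call in 75; this pair is among those counted.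

As for a further pair of this class, the gap in free energy is estimated as the gap in electronic energy, plus or minus 1.9 kcal/mol in eight cases of ten; the barriers themselves move at least twice as far: 13.3 kcal/mol in the median against 0.6 kcal/mol; none of these numbers says how accurate the harmonic treatment is.

This pair's gap moves by 1.9 kcal/mol, within the 1.9 kcal/mol that eight of ten keep; too close to call in electronic energy, the pair's order is called in free energy: the hydrogen member has the lower barrier.

How often such an estimate holds was counted on some computed cases of the class; for further cases it may hold less often.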